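The bonds to be made and changed are read from the labelled reaction `C/[C:8](O)=[CH:4]/[C:6](N)=[O:9]>>C[C@@:8]1(O)[O:9][C:6](N)=[CH:4]1`. The class of this step gathers steps that start from one molecule, drawn from a public data set and recomputed alike, in each of which, as here, a carbon-oxygen bond forms, a carbon-carbon single bond becomes a double bond, a carbon-carbon double bond becomes a single bond and a carbon-oxygen double bond becomes a single bond. Membership goes by the changing bonds and by which of them share an atom, not by what else the molecule bears; the largest member has 9 non-hydrogen atoms. The reactant is an open chain of four carbons ending in a primary amide, with a hydroxyl group on its carbon-carbon double bond. At one end of that double bond stands C8, which carries the hydroxyl group and a methyl group; at the other stands C4, which carries one hydrogen. C4 is joined by a single bond to the amide carbon C6, and C6 carries an amino group and the carbonyl oxygen O9. One new bond has to be made: C8-O9, between the carbonyl oxygen and the carbon three bonds away along the chain. The other three bonds change order: C8-C4 drops to a single bond, C6-C4 rises to a double bond and C6-O9 drops to a single bond. The new ring in the product has four members, O9, C8, C4 and C6. In it C8 is a stereocentre that bears the methyl and hydroxyl groups, and the amino group stands on C6, a carbon of the ring double bond. Geometries from B3LYP-D3(BJ)/def2-SVP; on them electronic energies in the gas phase, barriers from the minimum at the reactant end of the path. 60.2 kcal/mol at B3LYP-D3(BJ)/def2-SVP, 56.0 kcal/mol at ωB97M-V/def2-TZVP: this step's barrier moves by -4.2 kcal/mol between the two. The class's own record, 123 steps computed alike: a median move of -2.1 kcal/mol, eight of ten from -4.3 kcal/mol to -0.6 kcal/mol: this step lies inside that span. Here the allowance outweighs the class's median move, -2.1 kcal/mol; for a next step computed alike expect the barrier at ωB97M-V/def2-TZVP within 2.2 kcal/mol of its barrier at B3LYP-D3(BJ)/def2-SVP plus the class's median: eight of ten or more of the counted steps lay inside. If nothing is added, this step's barrier at B3LYP-D3(BJ)/def2-SVP is 4.2 kcal/mol off the one at ωB97M-V/def2-TZVP; the class's median added gives a sum of 58.1 kcal/mol, 2.1 kcal/mol away: within the allowance. This step is itself among the 123 steps counted.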